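Before anything changes, the reactant is an open chain: a vinyl group sits on a carbinol carbon that carries a hydroxyl group, and this carbon is tied to an amidine carbon bearing an amino group and an imine nitrogen with a methyl group.

The whole step is `C=[CH:7][C@@H:9](O)/[C:8](N)=[N:3]/C>>C=[CH:7][N:3](C)/[C:8](N)=[CH:9]/O`. In it C7-N3 forms and C9-C7 breaks, and the vinyl group ends on the nitrogen.

Atom by atom, the IAO charge, at B3LYP-D3(BJ)/def2-SVP, in e at the reactant end of the path, then at the transition state, then at the product end: C7 -0.12, -0.01, -0.04; C9 0.08, -0.02, -0.07; C8 0.25, 0.25, 0.16; N3 -0.37, -0.12, -0.15.

C9 is the carbinol carbon, with the hydroxyl group on it and the vinyl group beside it; among the labelled atoms C9 has become more negative by 0.10 e on the way to the transition state, more than any other.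

N3 is the imine nitrogen, the atom that holds the methyl group and is double-bonded to the amidine carbon C8; among the labelled atoms N3 has become more positive by 0.25 e on the way to the transition state, more than any other.

By the transition state the larger part of the shift in charge on the labelled atoms has taken place.

The Wiberg bond orders (IAO basis, at B3LYP-D3(BJ)/def2-SVP) of the bonds that change, again at the reactant end of the path, the transition state and the product end: C7-N3 0.01, 0.77, 1.15; C9-C7 1.00, 0.65, 0.01; C9-C8 0.95, 1.07, 1.68; C8-N3 1.75, 1.45, 1.05.

C7 is the inner carbon of the vinyl group, the atom that exchanges the carbinol carbon for the nitrogen as its neighbour. At the saddle point the reacting atoms close a ring of four atoms, and of the bonds that form or break, C7-N3, which forms, has come furthest at the transition state, 67% of its change in bond order, and C9-C7, which breaks, least, 36%.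

Added up over the changing bonds that end at one atom, the Wiberg orders at the reactant end of the path, at the transition state and at the product end come to: C9 (C9-C7 and C9-C8): 1.95, 1.72, 1.69, at the transition state neither lowest nor highest by as much as 0.10; N3 (C7-N3 and C8-N3): 1.76, 2.22, 2.20, at the transition state neither lowest nor highest by as much as 0.10.

For the passage of the vinyl group from carbon to nitrogen the calculation gives a barrier of 66.9 kcal/mol in electronic energy above the minimum at the reactant end of the path at ωB97M-V/def2-TZVP//B3LYP-D3(BJ)/def2-SVP in the gas phase.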